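`O=[S@:5](c1c(F)c(F)c(F)c(F)c1F)[O:3][CH2:1][C:7](Cl)=[CH2:8]`

Two bonds carry this step: C8-S5 has to form and C1-O3 has to break. Here is the reaction as drawn: `O=[S@:5](c1c(F)c(F)c(F)c(F)c1F)[O:3][CH2:1][C:7](Cl)=[CH2:8]>>O=[S:5](c1c(F)c(F)c(F)c(F)c1F)([CH2:8][C:7](Cl)=[CH2:1])=[O:3]`. As drawn, from left to right, this step is a [2,3] rearrangement of an allyl sulfinate to an allyl sulfone.

On the left side, S5 holds a benzene ring with five fluorine atoms, a doubly bonded oxygen, and O3. O3 is joined to C1, C1 to C7, and C7 carries the chlorine and is doubly bonded to C8. On the right side, S5 is bonded to C8 and holds two doubly bonded oxygens, so O3-S5 rises to a double bond. C8-C7 drops to a single bond, and C7-C1 rises to a double bond. The chlorine stays on C7. At the transition state, the reacting atoms S5, O3, C1, C7 and C8 form a ring of five atoms.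

A chemist planning this step wants a few plain answers. How high is the saddle point between the two structures? How much does that figure depend on the way it is counted? Where does the product end up relative to the reactant?

The setting, unless another is named: electronic energy, ωB97M-V/def2-TZVP//B3LYP-D3(BJ)/def2-SVP, the gas phase, with a barrier measured from the reactant at its lowest located minimum. On that footing, the calculation finds a 39.4 kcal/mol barrier in electronic energy above the reactant at its lowest located minimum at ωB97M-V/def2-TZVP//B3LYP-D3(BJ)/def2-SVP in the gas phase.

Now for the other kinds of energy at the same saddle point. Next on the ladder comes a 38.0 kcal/mol barrier in electronic energy with zero-point energy above the reactant at its lowest located minimum at ωB97M-V/def2-TZVP//B3LYP-D3(BJ)/def2-SVP in the gas phase. The following rung is a 37.8 kcal/mol barrier in enthalpy above the reactant at its lowest located minimum at ωB97M-V/def2-TZVP//B3LYP-D3(BJ)/def2-SVP in the gas phase. After that stands a 37.6 kcal/mol barrier in free energy (harmonic, 1 atm) above the reactant at its lowest located minimum at ωB97M-V/def2-TZVP//B3LYP-D3(BJ)/def2-SVP in the gas phase.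

The treatment of low modes after Grimme places each vibration's entropy between that of a harmonic oscillator and that of a free rotor, the softer the vibration the closer to the rotor, while zero-point energy and enthalpy stay harmonic. With that treatment, the step shows a 37.8 kcal/mol barrier in free energy (low modes after Grimme, 1 atm) above the reactant at its lowest located minimum at ωB97M-V/def2-TZVP//B3LYP-D3(BJ)/def2-SVP in the gas phase.

The standard state is the last item of this kind. Changing it, the harmonic treatment gives a 37.6 kcal/mol barrier in free energy (harmonic, 1 M) above the reactant at its lowest located minimum at ωB97M-V/def2-TZVP//B3LYP-D3(BJ)/def2-SVP in the gas phase. The low-mode treatment gives a 37.8 kcal/mol barrier in free energy (low modes after Grimme, 1 M) above the reactant at its lowest located minimum at ωB97M-V/def2-TZVP//B3LYP-D3(BJ)/def2-SVP in the gas phase.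

Now the same geometries, with other methods. On the geometries optimised at B3LYP-D3(BJ)/def2-SVP, the saddle point's and those of the minima on both sides, the barrier in electronic energy above the reactant at its lowest located minimum in the gas phase comes to 40.6 kcal/mol at B3LYP-D3(BJ)/def2-SVP, 37.0 kcal/mol at B3LYP-D3(BJ)/6-31G(d), 41.8 kcal/mol at PBE0-D3(BJ)/def2-SVP, 42.3 kcal/mol at ωB97X-D/6-311+G(d,p) and 39.4 kcal/mol at ωB97M-V/def2-TZVP. Taking the geometry's own method as the reference, from B3LYP-D3(BJ)/def2-SVP to B3LYP-D3(BJ)/6-31G(d)//B3LYP-D3(BJ)/def2-SVP the barrier, counted from the reactant at its lowest located minimum, falls by 3.6 kcal/mol; both barriers are in electronic energy in the gas phase. Next, from B3LYP-D3(BJ)/def2-SVP to PBE0-D3(BJ)/def2-SVP//B3LYP-D3(BJ)/def2-SVP the barrier, counted from the reactant at its lowest located minimum, rises by 1.2 kcal/mol; both barriers are in electronic energy in the gas phase. Then, from B3LYP-D3(BJ)/def2-SVP to ωB97X-D/6-311+G(d,p)//B3LYP-D3(BJ)/def2-SVP the barrier, counted from the reactant at its lowest located minimum, rises by 1.7 kcal/mol; both barriers are in electronic energy in the gas phase.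

The surrounding medium comes last, in four cases. In one, going from the gas phase to a conductor-like polarizable continuum model of acetonitrile at B3LYP-D3(BJ)/def2-SVP, in electronic energy, lowers the barrier, counted from the reactant at its lowest located minimum, by 3.9 kcal/mol. In a second, going from the gas phase to the SMD (solvation model based on density) continuum model of acetonitrile at B3LYP-D3(BJ)/def2-SVP, in electronic energy, lowers the barrier, counted from the reactant at its lowest located minimum, by 3.7 kcal/mol. In a third, going from the gas phase to a conductor-like polarizable continuum model of toluene at B3LYP-D3(BJ)/def2-SVP, in electronic energy, lowers the barrier, counted from the reactant at its lowest located minimum, by 2.0 kcal/mol. In a fourth, going from the gas phase to the SMD (solvation model based on density) continuum model of toluene at B3LYP-D3(BJ)/def2-SVP, in electronic energy, lowers the barrier, counted from the reactant at its lowest located minimum, by 1.7 kcal/mol.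

That leaves the destination of the step. The step shows a reaction energy of 4.4 kcal/mol in electronic energy between the minima at the two ends of the path at B3LYP-D3(BJ)/def2-SVP in the gas phase. It also has a reaction energy of -9.5 kcal/mol in electronic energy between the minima at the two ends of the path at ωB97M-V/def2-TZVP//B3LYP-D3(BJ)/def2-SVP in the gas phase.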